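I begin with what the forecaster could see: the structures, the bonds that change, the level and the medium. It could see no number of the calculation. I set the step down as drawn: `[C:6](/c1ccc(/C(N)=N\[H])cc1)(=[CH:9]\CC(C)(C)C(N1CCC(CC(O)=O)CC1)=O)[O:1][CH2:3][CH:5]=[CH2:7]>>C(C(=O)N1CCC(CC1)CC(O)=O)(C[C@@H:9]([C:6](c1ccc(/C(=N\[H])N)cc1)=[O:1])[CH2:7][CH:5]=[CH2:3])(C)C`. The change drawn is a Claisen shift of an allyl enol ether.

I read the drawing before anything else. C6 carries the aryl ring, and that ring bears the amidine para to C6. O1 joins C6 to the allyl group through C3. C7 is the terminal carbon of that allyl group. C9 is the other end of the enol double bond, and it carries the long chain. That chain has two methyl groups on one carbon, then an amide to a six-membered ring with nitrogen, and the ring bears a side chain ending in an acid. In the product C7-C9 is a new bond and C3-O1 is lost. O1-C6 rises to a double bond, and so does C5-C3. C6-C9 becomes a single bond, and so does C7-C5.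

Now the forecast. The forecaster assumed the unsubstituted parent system as its yardstick. It reasoned that the aryl ring on C6 would conjugate with the developing carbonyl, and it argued that this would lower the barrier a little. The alkyl chain on C9 should offer a small further benefit, though the new bond at a more substituted carbon should add some cost. The forecaster mistakenly held that the distant amidine, amide and acid groups should act mainly through the aryl ring, though only the amidine is on that ring. The forecaster concluded with one figure for the barrier. It reasoned that C3-O1 would stretch further than in the parent because of aryl stabilisation of the oxyallyl-like fragment. It guessed a length for the forming C7-C9 bond too.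

I turn to the calculation. The neural network potential OrbMol v2 supplied both energies and geometries. Throughout, gas-phase electronic energy is meant, measured from the minimum at the start of the path.

The height comes first. The computation shows a 27.1 kcal/mol barrier. The blind forecast of 26.5 kcal/mol for the barrier proved 0.6 kcal/mol too low. I note the balance of the whole step: a reaction energy of -20.3 kcal/mol, between the path's two minima. The barrier is that of one starting conformer.

How far has each bond changed at the transition state? GFN2-xTB yielded the Wiberg bond orders. I take the two drawn as forming and breaking: the saddle point has C7-C9 with a bond order of 0.33 at the transition state and C3-O1 with a bond order of 0.47. On the enol side I find C6-C9 with a bond order of 1.42 and O1-C6 with a bond order of 1.33. On the allyl side I find C5-C3 with a bond order of 1.37 and C7-C5 with a bond order of 1.54.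

Now the lengths, with the breaking bond in hand. The optimised structures have C3-O1 of length 1.44 Å at the reactant end and C3-O1 at 1.88 Å at the saddle. The forecast of 2.00 Å for C3-O1 turned out 0.12 Å too long. I go on to the forming bond. Here the computed structures have a C7-C9 distance of 1.55 Å at the path's product end and C7-C9 at 2.23 Å at the saddle point. The forecast of 2.30 Å for C7-C9 turned out 0.07 Å too long. The potential imitates ωB97M-V/def2-TZVPD. A fit to DFT on related steps lowered the energy of the saddle point by three tenths of a kcal/mol.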